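A: Faced with `c1c(C(F)(F)F)ccc(c1)Nc1c([c:1]([O-:7])[nH]n1)C#N.[CH3:8][Br:9]>>n1[nH][c:1]([O:7][CH3:8])c(c1Nc1ccc(C(F)(F)F)cc1)C#N.[Br-:9]`, the forecaster pictured O7 attacking C8 while bromide left from the opposite side.

B: What happens here is a halide displacement at carbon by an aryloxide.

A: In the drawn products O7-C8 is a new bond, C8-Br9 is lost, and bromide stands alone.

B: What did the forecaster make of the attacking oxygen?

A: The forecaster reasoned that the oxyanion would be weak and heavily stabilised. It thought the charge would spread from O7 through C1 into the ring and that the cyano group would pull hard on it.

B: And the aryl amino group with its trifluoromethyl group?

A: The forecaster expected a further inductive withdrawal from it. It reasoned that the anion would be little more basic than bromide.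

B: What would that cost at the saddle point?

A: O7 would have to give up much of its delocalisation to form the new bond. That should raise the cost of reaching the transition state. The forecaster expected a much greater barrier here than for a localised alkoxide.

B: And the lengths of the two changing bonds?

A: The forecaster reasoned that a modest driving force would give a central to slightly late transition state. It expected C8-Br9 to be clearly stretched and O7-C8 to be noticeably longer than its final value.

B: How high does the calculation put the step?

A: OrbMol v2 (a neural network potential) supplied structures and energies. The zero is the two partners' complex, in gas-phase free energy (298 K, 1 atm, Grimme's treatment of low modes), except where stated. For this step the calculation finds a barrier that comes to 22.0 kcal/mol. The blind forecast of 19.0 kcal/mol for the barrier lay 3.0 kcal/mol too low. The barrier is that of a single starting conformer.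

B: What do the bonds look like at the transition state?

A: GFN2-xTB gave the Wiberg bond orders and the charges. The saddle point carries an O7-C8 bond order of 0.45 in the transition state beside a C8-Br9 bond order of 0.44.

B: And the bond from C1 to O7?

A: That bond has a C1-O7 bond order of 1.31.

B: Now the lengths, taking the breaking bond.

A: The reactant side has a C8-Br9 distance of 1.96 Å at the reactant end of the path, and the saddle point has C8-Br9 of length 2.54 Å at the saddle point. The guess of 2.36 Å for C8-Br9 turned out 0.18 Å too short.

B: And the new bond to the methyl carbon?

A: The product has an O7-C8 length of 1.45 Å in the path's last minimum, against an O7-C8 distance of 1.86 Å at the saddle. The forecast of 2.00 Å for O7-C8 was 0.14 Å too long. The potential approximates ωB97M-V in def2-TZVPD.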